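`C1CC[S:9]C1.N#Cc1cccc([C:8](=[O:6])[O:7][OH:5])c1`

S9 sits in a five-membered ring, with a methylene carbon on either side of it. O5 is the outer oxygen of a peroxy group: it bears H5 and is joined through O7 to C8. C8 also carries O6 as its carbonyl oxygen, and it stands on a benzene ring with a cyano group in the meta position. The reaction as drawn is `C1CC[S:9]C1.N#Cc1cccc([C:8](=[O:6])[O:7][OH:5])c1>>C1CC[S:9](=[O:5])C1.N#Cc1cccc([C:8]([OH:6])=[O:7])c1`. As drawn, from left to right, this step is an oxidation of a sulfide or thiophene at sulfur by a peracid. Reading the two sides against each other, S9-O5 forms, H5-O6 forms, O5-H5 breaks and O5-O7 breaks.

The forecaster reasoned that S9 should be a good nucleophile. It reasoned that the cyano group should make the oxygen transfer somewhat easier. The forecaster judged that heavy-atom motion would control the transition state. It expected H5 to stay on O5 while O5-O7 stretched. It reasoned that H5 would move to O6 only once O5-O7 was substantially broken, so O5-O7 should break before O5-H5. The transition state should then lie central along the heavy-atom motion. The path should run in two stages, oxygen transfer and then proton relay.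

None of that is to be taken on trust. The yardstick comes first: the level is B3LYP-D3(BJ)/def2-SVP in the gas phase and the energies are given in electronic energy, unless something else is named; a barrier is counted from the complex of the two partners. By bond order is meant the Wiberg bond order in the IAO basis, by charge the IAO charge.

How far apart are S9 and O5 at the first point to test, and what does O5-O7 look like there? 2% into the stretch of the path in which the bonds change, the electronic energy at B3LYP-D3(BJ)/def2-SVP in the gas phase stands at 7.5 kcal/mol above the complex of the two partners; S9-O5 is 2.56 Å long (bond order 0.10), H5-O6 is 1.83 Å long (0.08), O5-H5 is 0.99 Å long (0.76), O5-O7 is 1.49 Å long (0.88).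

Where on the stretch does the transition state lie? The transition state lies at 33% of the stretch of the path in which the bonds change. The blind forecast that the transition state would be central does not hold: judged by how far the bond changes have come, the transition state is early. At that saddle, does S9-O5 stand ahead of O5-H5? S9-O5 is further along than O5-H5 at the transition state. And O5-O7 against H5-O6? At the transition state, H5-O6 is less advanced than O5-O7.

How high is that saddle? The calculation gives a barrier in electronic energy above the complex of the two partners at B3LYP-D3(BJ)/def2-SVP in the gas phase that comes to 11.4 kcal/mol. Beside it stands a barrier in electronic energy above the complex of the two partners at ωB97M-V/def2-TZVP//B3LYP-D3(BJ)/def2-SVP in the gas phase that comes to 17.3 kcal/mol. On height, the blind forecast of 13.0 kcal/mol for the barrier in electronic energy above the complex of the two partners at B3LYP-D3(BJ)/def2-SVP in the gas phase was 1.6 kcal/mol too high, which counts as a hit.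

In which order do O5-O7 and O5-H5 change? The blind forecast that O5-O7 would change before O5-H5 along the path holds: along the path O5-H5 lags behind O5-O7. O5-O7 reaches half of its change at 38% of the stretch of the path in which the bonds change, and O5-H5 reaches half of its change at 92% of that stretch. Does S9-O5 change before O5-H5? Along the path S9-O5 changes before O5-H5. And do H5-O6 and O5-H5 part company? Along the path H5-O6 and O5-H5 change together. How many stages does the path have? The blind forecast that the path would run in two stages does not hold: the path has a single stage.

What remains of O5-O7 at the last point to test, and where is H5? 77% into the stretch of the path in which the bonds change, the electronic energy at B3LYP-D3(BJ)/def2-SVP in the gas phase stands at 0.4 kcal/mol above the complex of the two partners; S9-O5 is 1.73 Å long (bond order 0.89), H5-O6 is 1.62 Å long (0.22), O5-H5 is 1.07 Å long (0.63), O5-O7 is 2.21 Å long (0.10). At 77% of that stretch the path is not yet at its end: the energy there lies 43.9 kcal/mol above the minimum at the product end of the path. The path carries a reaction energy in electronic energy between the minima at the two ends of the path at B3LYP-D3(BJ)/def2-SVP in the gas phase that comes to -43.5 kcal/mol. The def2-SVP basis is too small for the bonds of oxidised sulfur. On the same geometries the more reliable ωB97M-V/def2-TZVP gives this step a reaction energy of -54.7 kcal/mol.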